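Study notes: one dipole, four alkenes. The dipole is the same throughout, `C[N+:3](=[CH2:6])[N-:8]C(=O)C(F)(F)F`. N3 carries a methyl group and the formal plus charge, and it is double-bonded to the methylene carbon C6. N8 carries the formal minus charge and the trifluoroacetyl group. The alkene partner, written here for the propyl member, is `CCC[CH:2]=[CH2:4]`. C4 is a bare methylene end with two hydrogens, and C2 bears one hydrogen and the group that varies.

The whole change as drawn is `C[N+:3](=[CH2:6])[N-:8]C(=O)C(F)(F)F.CCC[CH:2]=[CH2:4]>>CCC[C@H:2]1[N:8](C(=O)C(F)(F)F)[N:3](C)[CH2:6][CH2:4]1`. Two bonds form: C6-C4 and N8-C2. C6-N3 drops to a single bond, and C4-C2 drops to a single bond too. The product has a five-membered ring with two neighbouring nitrogens.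

What differs sits directly on C2, the carbon that ends up bonded to N8. The four partners are `[CH2:4]=[CH:2]CCC` (propyl), `[CH2:4]=[CH:2]C(=O)NC` (methylcarbamoyl), `[CH2:4]=[CH:2]C1CC1` (cyclopropyl) and `[CH2:4]=[CH:2]OC(=O)OC` (methoxycarbonyloxy). The propyl group is an open chain of three carbons. The cyclopropyl group is a three-membered ring of carbons. Grouping by the atom bound to C2: propyl and cyclopropyl put a saturated carbon there, methylcarbamoyl puts a carbonyl carbon there, and methoxycarbonyloxy puts an oxygen there. Two members hold a carbonyl group in the varied part. Its carbon stands one bond from C2 in the methylcarbamoyl member and two bonds from C2 in the methoxycarbonyloxy member.

Now what one could guess from the drawings alone. The forecaster reasoned that the trifluoroacetyl group would drain electron density from the whole dipole. It reasoned that C6 would then be the electrophilic end. The barrier should therefore depend on how well the group on C2 feeds density into C4. The forecaster expected that the oxygen lone pair of the methoxycarbonyloxy group would push density onto C4 and give the lowest barrier. The forecaster expected that the cyclopropyl group would give a weaker push through its bent ring bonds and come next. The propyl group should donate only weakly by induction and come third. The forecaster judged that the methylcarbamoyl group would pull density out of C4 and stand highest.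

Time for energies from the calculation: unless something else is named, barriers are counted from the separated molecules and given in electronic energy, in the gas phase, at ωB97M-V/def2-TZVP//B3LYP-D3(BJ)/def2-SVP. Now the barriers themselves. The blind forecast that the barriers would rise in the order the methoxycarbonyloxy member, the cyclopropyl member, the propyl member and the methylcarbamoyl member does not hold: in rising order of the barrier in electronic energy above the separated molecules at ωB97M-V/def2-TZVP//B3LYP-D3(BJ)/def2-SVP in the gas phase: the methylcarbamoyl member, 5.2 kcal/mol; the cyclopropyl member, 8.2 kcal/mol; the methoxycarbonyloxy member, 9.7 kcal/mol, and the propyl member, 9.7 kcal/mol, about the same. The calculation leaves a range of 4.5 kcal/mol between the lowest and the highest value of the barrier in electronic energy above the separated molecules at ωB97M-V/def2-TZVP//B3LYP-D3(BJ)/def2-SVP in the gas phase in the series.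

Next quantity: the reaction energies. In rising order of the reaction energy in electronic energy between the separate, relaxed molecules of the two sides at ωB97M-V/def2-TZVP//B3LYP-D3(BJ)/def2-SVP in the gas phase: the methylcarbamoyl member, -51.4 kcal/mol; the propyl member, -49.0 kcal/mol, and the methoxycarbonyloxy member, -48.5 kcal/mol, about the same; the cyclopropyl member, -45.9 kcal/mol.

Does the reaction energy go along with the barrier here?

Among the four members, in three of the five pairs that differ in both, the lower barrier in electronic energy above the separated molecules at ωB97M-V/def2-TZVP//B3LYP-D3(BJ)/def2-SVP in the gas phase goes with the lower reaction energy between the separate, relaxed molecules of the two sides, in the other two with the higher: the two do not go one way together.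

Next, the length of C6-C4 at the transition state. The optimised structures have C6-C4 measuring 2.05 Å at the transition state of the methylcarbamoyl member and C6-C4 measuring 2.11 Å at the transition state of the propyl member. Beside these stand C6-C4 measuring 2.14 Å at the transition state of the cyclopropyl member and C6-C4 measuring 2.16 Å at the transition state of the methoxycarbonyloxy member.

Then how far the bonds have come, and a definition for later me: bond orders are Wiberg bond orders in the IAO basis, at B3LYP-D3(BJ)/def2-SVP. On average the two forming bonds stand at 29% of their change in bond order at the transition state of the cyclopropyl member, and on average the two forming bonds stand at 30% of their change in bond order at the transition state of the methoxycarbonyloxy member. For the remaining pair, on average the two forming bonds stand at 31% of their change in bond order at the transition state of the propyl member, and on average the two forming bonds stand at 33% of their change in bond order at the transition state of the methylcarbamoyl member. The transition state is early in all four members.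

How evenly do the two new bonds change? The calculation assigns a synchronicity of 0.67 at the transition state of the methylcarbamoyl member and a synchronicity of 0.68 at the transition state of the cyclopropyl member. The remaining pair come out with a synchronicity of 0.71 at the transition state of the propyl member and a synchronicity of 0.75 at the transition state of the methoxycarbonyloxy member.

Last, bond by bond, member by member. At the transition state of the cyclopropyl member, N8-C2 is less advanced than C6-C4, and at the transition state of the propyl member, N8-C2 is less advanced than C6-C4. For the carbonyl-bearing partners, the calculation has this: C6-C4 has covered 44% of the way to its product bond order at the transition state of the methylcarbamoyl member, and N8-C2 has covered 22% of the way to its product bond order. C6-C4 has covered 38% of the way to its product bond order at the transition state of the methoxycarbonyloxy member, and N8-C2 has covered 23% of the way to its product bond order.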